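The question is how the step `N#C[C-:7]([N+:6](C1CC1)=[CH2:3])[C:2](C1OCCO1)=[O:1]>>N#C[C:7]1=[C:2](C2OCCO2)[O:1][CH2:3][N:6]1C1CC1` runs from its reactant end to its product end, where its transition state lies and how high its barrier stands.

The one bond to be made is C3-O1, between the methylene carbon C3 and the carbonyl oxygen O1. The drawn structures also ask for changes of bond type: C2-O1 drops to a single bond, N6-C3 drops to a single bond, and C7-C2 rises to a double bond. The drawing shows no bond lost, and no atom enters or leaves.

In the reactant `[CH2:3]=[N+:6]([C-:7](C#N)[C:2](=[O:1])C1OCCO1)C1CC1`, N6 carries the formal positive charge and C7 the formal negative charge. N6 is bonded to the cyclopropyl group, to C7 and, by a double bond, to C3. C7 also bears the cyano group and is joined to C2, the carbonyl carbon, which holds the dioxolane ring. The chain runs O1, C2, C7, N6, C3, so joining its two ends closes a ring. The product `N#C[C:7]1=[C:2](C2OCCO2)[O:1][CH2:3][N:6]1C1CC1` carries no formal charges. Its new ring is five-membered. In that ring C7 keeps the cyano group, C2 the dioxolane ring and N6 the cyclopropyl group.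

The step drawn here, read from left to right, is a ring closure of an acyl azomethine ylide to a 4-oxazoline.

For the energies that come next, unless something else is named, barriers are counted from the minimum at the reactant end of the path and given in electronic energy, in the gas phase, at B3LYP-D3(BJ)/def2-SVP. The bond orders are of Wiberg's kind, in the IAO basis and the charges are IAO charges. The path runs in one stage.

The atoms to look at are C3 and O1, the two ends of the new bond. At 23% of the stretch of the path in which the bonds change, the electronic energy at B3LYP-D3(BJ)/def2-SVP in the gas phase is 2.4 kcal/mol above the minimum at the reactant end of the path, with C3-O1 at 2.28 Å (bond order 0.20).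

Where does the transition state lie? The transition state is reached at 51% of the stretch of the path in which the bonds change.

How high is the barrier? The calculation finds a 3.5 kcal/mol barrier above the minimum at the reactant end of the path, in electronic energy at B3LYP-D3(BJ)/def2-SVP in the gas phase. Beside it stands a 2.1 kcal/mol barrier above the minimum at the reactant end of the path, in electronic energy at ωB97M-V/def2-TZVP//B3LYP-D3(BJ)/def2-SVP in the gas phase.

How far has C3-O1 come at the transition state? At the transition state the forming bond stands at 36% of its change in bond order; under 40% counts as early and over 60% as late, so it is early; the per cent of the stretch measures something else, the place on the way.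

At what point does C3-O1 reach half of its change? C3-O1 reaches half of its change at 62% of the stretch of the path in which the bonds change.

Then C3 and O1 are again the atoms to look at. At 97% of the stretch of the path in which the bonds change, the electronic energy at B3LYP-D3(BJ)/def2-SVP in the gas phase is 5.2 kcal/mol below the minimum at the reactant end of the path, with C3-O1 at 1.52 Å (bond order 0.83).

The path goes on beyond the point at 97% of that stretch: the energy there is still 2.2 kcal/mol above the minimum at the product end of the path. The step has a reaction energy that comes to -7.4 kcal/mol between the minima at the two ends of the path, in electronic energy at B3LYP-D3(BJ)/def2-SVP in the gas phase.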